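Carbamic acid, `N[C:5](O)=[O:6]`, carries an amino group and a hydroxyl group on its carbonyl carbon C5, which is doubly bonded to the oxygen O6. All three neighbours of C5 are nitrogen or oxygen atoms, and O6 bears no further group. Acetone imine, `C[C:1](C)=[NH:2]`, carries two methyl groups on its imine carbon C1, which is doubly bonded to the nitrogen N2, and N2 bears one hydrogen. The reaction as drawn is `N[C:5](O)=[O:6].C[C:1](C)=[NH:2]>>C[C:1]1(C)[O:6][C:5](N)(O)[NH:2]1`. The steps classed with this one are steps that start from two molecules, taken from a public data set and computed anew; they share one pattern of bonds with it: a carbon-nitrogen bond forms, a carbon-oxygen bond forms, a carbon-nitrogen double bond becomes a single bond and a carbon-oxygen double bond becomes a single bond. In the steps of one class the same bonds change and the same ones share an atom; the members have at most 9 non-hydrogen atoms. Four atoms take part: C1 and N2 from the imine, C5 and O6 from the acid. The imine nitrogen N2 joins the carbonyl carbon C5, and N2-C5 forms. The carbonyl oxygen O6 joins the imine carbon C1, and C1-O6 forms. In the same step C5-O6 drops to a single bond and C1-N2 drops to a single bond. At the saddle point the reacting atoms form a ring of four atoms. New in the product, `C[C:1]1(C)[NH:2][C:5](N)(O)[O:6]1`, is the ring of C1, O6, C5 and N2, which joins the two molecules into one: C5 now bears the amino group, the hydroxyl group, O6 and N2, four heteroatoms and no carbon, while C1 bears its two methyl groups, O6 and N2. The two barriers told here count from the separated molecules; in this class two molecules meet at the saddle point; all at B3LYP-D3(BJ)/def2-SVP, geometries and harmonic frequencies too, as ideal gases at 298.15 K and 1 atm each. A Gibbs free energy of activation adds to the electronic barrier the changes in zero-point energy, thermal enthalpy and, times minus the temperature, entropy. This step's barrier: 48.0 kcal/mol in electronic energy, 62.3 kcal/mol in free energy; the correction is +14.3 kcal/mol. Two molecules become one unit at the saddle point, so free motion turns into vibration: the entropy term alone comes to +14.3 kcal/mol. +14.1 kcal/mol is the median correction over 46 of the class's steps, and +12.8 kcal/mol to +15.1 kcal/mol holds four in five of them; the step told here lies inside that range. To estimate a further step of this class, add 14.1 kcal/mol to its electronic barrier and expect to be within 1.3 kcal/mol, as for at least four in five counted steps. Applied here the rule yields 62.1 kcal/mol, the calculation 62.3 kcal/mol; that leaves 0.2 kcal/mol, which is inside the margin.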